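`C[S@@:8](=[O:7])[CH2:9][CH:4]1CCCC1`

Sulfur S8 carries three groups as drawn: a methyl group, the double-bonded oxygen O7 and the methylene carbon C9. C9 is joined to C4, a ring carbon that bears one hydrogen, H4, beside its two ring neighbours. The ring is a cyclopentane, five carbons as drawn. The molecule has no formal charges, and S8 is drawn as a stereocentre.

Whole step as drawn: `C[S@@:8](=[O:7])[CH2:9][CH:4]1CCCC1>>C[S:8][OH:7].C1CC[C:4](=[CH2:9])C1`.

As drawn, from left to right, this step is a sulfoxide syn elimination.

One molecule stands on the left and two on the right. The named atoms make a chain: O7 on S8, S8 on C9, C9 on C4, C4 on H4. The oxygen and the hydrogen are its two ends, and H4 sits on the carbon one atom removed from the carbon that bears sulfur.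

Two bonds break: C9-S8 and H4-C4. One bond forms: H4-O7, joining the two ends of the chain. C4-C9 rises to a double bond, and S8-O7 drops to a single bond. The hydrogen that ends up on O7 is the one from C4; the hydrogens of C9, of the methyl group and of the other ring carbons stay where they are drawn. The four other ring carbons are methylene groups, and the methyl group stays on S8.

The sulfur fragment is methanesulfenic acid: S8 now bears the methyl group and O7, O7 bears the former H4, and the stereocentre at S8 is gone. The hydrocarbon is methylenecyclopentane: C4 now bears a double bond to C9, a methylene end outside the ring.

Counted from the reactant at its lowest located minimum; in this class one molecule passes through the saddle point; all at B3LYP-D3(BJ)/def2-SVP in the gas phase, the geometries and harmonic frequencies too. Added here is the change in zero-point energy, the energy that a molecule's vibrations keep even at absolute zero. The barrier goes from 24.0 kcal/mol in electronic energy to 20.2 kcal/mol with zero-point energy: by -3.8 kcal/mol. 66 reactions counted for the class: a median correction of -4.0 kcal/mol, four in five between -4.3 kcal/mol and -3.6 kcal/mol. Taking 4.0 kcal/mol off the electronic barrier of each of these reactions gave the one with zero-point energy to within 0.4 kcal/mol in at least four cases in five: the margin to keep. Here: 20.0 kcal/mol with the median correction, 20.2 kcal/mol by the calculation: 0.2 kcal/mol apart, inside the margin. This step's electronic barrier is better taken from ωB97M-V/def2-TZVP, which on the same geometries gives 37.4 kcal/mol.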